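As drawn, `[CH2:5]=[CH:6][CH:9]=[O:1]` carries a terminal methylene carbon, C5, joined through C6 to the aldehyde carbon C9, whose oxygen is O1. Its partner, `C1CO[CH:4]=[CH:3]C1`, is a six-membered ring holding one oxygen atom; that ring oxygen sits directly on C4, while C3 is attached to a ring methylene group. In the product `C1CO[C@H:4]2[CH2:5][CH:6]=[CH:9][O:1][C@H:3]2C1` two bonds are new. C5-C4 forms at the carbon that bears the ring oxygen, and O1-C3 forms at its neighbour, so a second ring is fused onto the original one along C4-C3. The remaining changes can also be read from the drawings: C5-C6 drops to a single bond, C9-O1 drops to a single bond, C4-C3 drops to a single bond, and C6-C9 rises to a double bond. At the saddle point the reacting atoms form a ring of six atoms, and the arrangement located is the exo one.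

Two questions are open for this case. How high does the saddle point lie above the two molecules, and how does that figure depend on the level at which the energy is evaluated? A convention is needed at this point: what follows is electronic energy at B3LYP-D3(BJ)/def2-SVP in the gas phase wherever nothing else is named, with each barrier counted from the separated molecules. The saddle point and the minima on both sides were optimised at B3LYP-D3(BJ)/def2-SVP, and every further energy is a single point on those structures. The optimisation yields a barrier in electronic energy above the separated molecules at B3LYP-D3(BJ)/def2-SVP in the gas phase that comes to 22.3 kcal/mol. The accompanying balance of the step is a -30.3 kcal/mol reaction energy in electronic energy between the separate, relaxed molecules of the two sides at B3LYP-D3(BJ)/def2-SVP in the gas phase.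

What do the single points give for the same saddle point? They are taken here in the order that their names suggest. To begin, set against B3LYP-D3(BJ)/def2-SVP, B3LYP/6-31G(d)//B3LYP-D3(BJ)/def2-SVP raises the barrier, counted from the separated molecules, by 6.6 kcal/mol, both in electronic energy in the gas phase. The balance of the step is then a -22.8 kcal/mol reaction energy in electronic energy between the separate, relaxed molecules of the two sides at B3LYP/6-31G(d)//B3LYP-D3(BJ)/def2-SVP in the gas phase. Next, set against B3LYP-D3(BJ)/def2-SVP, M06-2X/6-311+G(d,p)//B3LYP-D3(BJ)/def2-SVP raises the barrier, counted from the separated molecules, by 5.3 kcal/mol, both in electronic energy in the gas phase. Then come two entries that share part of their name: set against B3LYP-D3(BJ)/def2-SVP, ωB97X-D/6-311+G(d,p)//B3LYP-D3(BJ)/def2-SVP raises the barrier, counted from the separated molecules, by 6.3 kcal/mol, both in electronic energy in the gas phase, and set against B3LYP-D3(BJ)/def2-SVP, ωB97X-D/def2-TZVP//B3LYP-D3(BJ)/def2-SVP raises the barrier, counted from the separated molecules, by 7.9 kcal/mol, both in electronic energy in the gas phase. Finally, set against B3LYP-D3(BJ)/def2-SVP, ωB97M-V/def2-TZVP//B3LYP-D3(BJ)/def2-SVP raises the barrier, counted from the separated molecules, by 7.0 kcal/mol, both in electronic energy in the gas phase. What is shown concerns this one saddle point alone; set side by side, keeping the structures of the saddle point and of the minima on both sides as B3LYP-D3(BJ)/def2-SVP gave them, the barrier in electronic energy above the separated molecules in the gas phase is 22.3 kcal/mol at B3LYP-D3(BJ)/def2-SVP, 29.0 kcal/mol at B3LYP/6-31G(d), 27.6 kcal/mol at M06-2X/6-311+G(d,p), 29.4 kcal/mol at ωB97M-V/def2-TZVP, 28.6 kcal/mol at ωB97X-D/6-311+G(d,p) and 30.3 kcal/mol at ωB97X-D/def2-TZVP.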